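Two bonds have to be made and one broken in `CS/[C:7](=[CH:3]/C)[O:1][B:8](C)C.[CH2:4]=[O:9]>>CS[C:7]([C@H:3](C)[CH2:4][O:9][B:8](C)C)=[O:1]`: C3-C4 and B8-O9 are new on the product side, and O1-B8 is gone. The step drawn here, read from left to right, is an aldol addition of a boron enolate to an aldehyde over a ring of six in which boron passes from the enolate's oxygen to the aldehyde's. The enolate is `C/[CH:3]=[C:7](\[O:1][B:8](C)C)SC`, in which C3 and C7 are joined by a double bond. C7 bears a methylsulfanyl group, C3 bears a methyl group and one hydrogen, and B8 bears two methyl groups. As drawn, the methyl group on C3 and O1 stand on the same side of the double bond, and the methylsulfanyl group stands on the opposite side. The aldehyde is formaldehyde, `[CH2:4]=[O:9]`, whose carbon C4 bears two hydrogens and is double-bonded to O9. The product side is a single molecule, `CS[C:7](=[O:1])[C@H:3](C)[CH2:4][O:9][B:8](C)C`, a thioester with C7 as its carbonyl carbon. In this molecule C3-C7 drops to a single bond, C7-O1 rises to a double bond, and O9-C4 drops to a single bond. A chain of new connections runs from C3 through C4 and O9 to B8. C3 carries four different groups on the product side and is drawn with the R configuration. Geometries, harmonic frequencies and energies are all computed at B3LYP-D3(BJ)/def2-SVP in the gas phase; each reaction energy is the difference between the separate, relaxed molecules of the two sides: what the product side has, less what the reactant side has; the class is one in which two molecules become one. For this step the calculation gives a reaction energy of -45.6 kcal/mol in electronic energy and of -40.5 kcal/mol with zero-point energy: its correction is +5.1 kcal/mol. Zero-point energy is what vibrations hold even at absolute zero; two molecules end as one, so free motion has turned into further vibrations, and the product side holds more zero-point energy. Class aside, over 22,029 computed steps in which two molecules become one, none larger than 28 non-hydrogen atoms, the middle one of the corrections is +4.5 kcal/mol; four in five stay between +3.4 kcal/mol and +5.6 kcal/mol; for a similar step of a class not counted here: add 4.5 kcal/mol to its electronic reaction energy; margin 1.1 kcal/mol. That count is mostly of cycloadditions, though, and a whole class of any kind can lie outside its margin. The 54 steps counted for this class have their median correction at +4.2 kcal/mol, and four in five of the corrections lie between +3.5 kcal/mol and +4.8 kcal/mol; this step's own correction lies over that range. With the class known, add 4.2 kcal/mol to a further step's electronic reaction energy to get the one with zero-point energy, with a margin of 0.7 kcal/mol, as far as that range reaches from the median; what the margin covers is the correction's spread, not the error of a reaction energy. On this step, by the count of molecules alone, -45.6 kcal/mol plus 4.5 kcal/mol gives -41.1 kcal/mol, 0.6 kcal/mol from the computed -40.5 kcal/mol: inside the count's margin of 1.1 kcal/mol. The class's rule on this step: -45.6 kcal/mol plus 4.2 kcal/mol gives -41.4 kcal/mol, 0.9 kcal/mol from the computed -40.5 kcal/mol, outside the class's margin of 0.7 kcal/mol; here the coarser rule comes nearer.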